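I start with what is drawn. The reactant is `[H]/N=[C:4]1\[O:5][CH2:6][C@@H:8]1N`. It is a ring of four atoms as drawn: C4, O5, C6 and C8. C4 carries an imine nitrogen outside the ring, and that nitrogen bears a hydrogen. O5 links C4 to C6. C6 is a methylene carbon. C8 is the stereocentre; it carries an amino group and one hydrogen, and it is bonded to both C4 and C6.

Now the products. One is `[O:5]=[CH2:6]`, made of O5 and C6 alone. The other is `N=[C:4]=[CH:8]N`, which keeps C4, C8 and both nitrogens. I read off the changes. C8-C6 breaks. O5-C4 breaks. C6-O5 rises to a double bond. C8-C4 rises to a double bond. That is two bonds broken, and the molecule splits into two pieces. At the saddle point the reacting atoms form a ring of four atoms.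

I fix my convention now: unless something else is named, an energy here is an electronic energy at B3LYP-D3(BJ)/def2-SVP in the gas phase, and a barrier is counted from the minimum at the reactant end of the path. The saddle point and the minima on both sides were optimised at B3LYP-D3(BJ)/def2-SVP; every other level is a single point on those geometries.

What is open? How high is the barrier at the geometry's own level? What does each of the other two levels give for the same saddle point? By how much does each differ from the geometry's own level?

Barriers come next. For the splitting of the ring, on the geometries optimised at B3LYP-D3(BJ)/def2-SVP, the saddle point's and those of the minima on both sides, the barrier in electronic energy above the minimum at the reactant end of the path in the gas phase comes to 56.4 kcal/mol at B3LYP-D3(BJ)/def2-SVP, 63.7 kcal/mol at M06-2X/def2-TZVP and 65.2 kcal/mol at ωB97M-V/def2-TZVP.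

Reaction energies get their own look. At the geometry's own level the calculation finds a 32.0 kcal/mol reaction energy in electronic energy between the minima at the two ends of the path at B3LYP-D3(BJ)/def2-SVP in the gas phase. The next level in my order yields a 34.2 kcal/mol reaction energy in electronic energy between the minima at the two ends of the path at M06-2X/def2-TZVP//B3LYP-D3(BJ)/def2-SVP in the gas phase. The third level comes out with a 35.5 kcal/mol reaction energy in electronic energy between the minima at the two ends of the path at ωB97M-V/def2-TZVP//B3LYP-D3(BJ)/def2-SVP in the gas phase.

Now the shifts in the barrier, in the same order of levels. Set against B3LYP-D3(BJ)/def2-SVP, M06-2X/def2-TZVP//B3LYP-D3(BJ)/def2-SVP raises the barrier, counted from the minimum at the reactant end of the path, by 7.2 kcal/mol, both in electronic energy in the gas phase. Set against B3LYP-D3(BJ)/def2-SVP, ωB97M-V/def2-TZVP//B3LYP-D3(BJ)/def2-SVP raises the barrier, counted from the minimum at the reactant end of the path, by 8.8 kcal/mol, both in electronic energy in the gas phase.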